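Start with what the forecaster could see, and what it could not. You get the structures and the bonds that change, but no number from any calculation. Here is the reaction as drawn: `O=c1[nH]c(=O)c(C)cn1[C@@H]1O[C@@H]([C@H](C1)O)C[N:8](CCN(C)C(=O)C)C.[CH2:6]([Br:5])C=C>>C=C[CH2:6][N@+:8](C)(CCN(C)C(C)=O)C[C@H]1O[C@@H](n2cc(C)c(=O)[nH]c2=O)C[C@@H]1O.[Br-:5]`. The step is a substitution of halide by a tertiary amine.

Read the drawing the way the forecaster had to. N8 is a tertiary nitrogen: it bears a methyl group, a two-carbon chain running to the amide nitrogen, and a methylene on the sugar ring. C6 is the methylene of the allyl bromide, it carries Br5, and it stands next to the vinyl group. N8-C6 forms and C6-Br5 breaks. The product side shows N8 with a formal positive charge, beside a bromide anion.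

What can you say about the barrier from that alone? The forecaster reasoned that the barrier should come mainly from making an ion pair out of neutral molecules. It argued that the vinyl group beside C6 should lower that cost, as should bromide as a good leaving group. It thought the branching at N8 would cost some energy. It judged that the free hydroxyl group and perhaps the ring imide hydrogen might attract the departing bromide, and that such contacts would pull the saddle point down. The forecaster concluded that the barrier should lie beneath that of a simple tertiary amine with a primary bromide.

And the two bonds at the transition state? The forecaster reasoned that bromide should carry much of the negative charge there, so C6-Br5 should be stretched beyond its normal length. It expected N8-C6 to be longer than a finished ammonium bond.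

Turn now to the calculation. Both geometries and energies are those of a neural network potential named OrbMol v2. Counting starts at the separate molecules, in gas-phase electronic energy, if nothing else is said.

How high is the climb? The calculation shows a 22.2 kcal/mol barrier. The blind forecast of 14.0 kcal/mol for the barrier ended up 8.2 kcal/mol too low. The path began from one starting conformer.

Next come the bonds, and one convention: Wiberg bond orders and charges come from GFN2-xTB. Take the bond to bromine. The reactant side has C6-Br5 at 1.96 Å at the path's reactant end. The saddle point has C6-Br5 measuring 2.60 Å in the transition state. The guess of 2.50 Å for C6-Br5 turned out 0.10 Å too short. That structure also carries C6-Br5 with a bond order of 0.43.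

Now the bond to nitrogen. The product side has an N8-C6 separation of 1.54 Å at the product end of the path. The saddle point shows N8-C6 with a bond order of 0.37 at the transition state. What about its length there? The computed structure has an N8-C6 distance of 1.97 Å at the transition state. The forecast of 2.12 Å for N8-C6 came out 0.15 Å too long. The potential approximates ωB97M-V in def2-TZVPD.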